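Which groups sit at the reacting atoms? Read them off the reaction as drawn: `C[C@@H:7](C1CC1)[CH2:5][O:8][CH:6]=[O:1]>>C[C:7](C1CC1)=[CH2:5].[O:8]=[CH:6][OH:1]`. The step drawn here, read from left to right, is an ester pyrolysis (syn elimination of an acid from a carboxylic or carbonic ester).

What is the reactant? It is the formate ester `C[C@H:7]([CH2:5][O:8][CH:6]=[O:1])C1CC1`. C7 is a stereocentre as drawn, and it carries four groups: a methyl group, a cyclopropyl ring, the hydrogen H7 and the methylene carbon C5. C5 carries two hydrogens of its own and the ester oxygen O8. O8 is joined to the formyl carbon C6, and C6 bears one hydrogen and a double bond to O1. The methyl group and the cyclopropyl ring take no part in the bond changes, and the ring of three carbons stands intact on both sides of the arrow.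

Which bonds change, then? H7 passes from carbon to oxygen: H7-C7 breaks and the new bond H7-O1 forms. C5-O8 breaks as well, and this parts the ester group from the carbon skeleton. C7-C5 rises to a double bond. O8-C6 rises to a double bond, and C6-O1 drops to a single bond.

How many atoms take part? At the saddle point the reacting atoms H7, C7, C5, O8, C6 and O1 form a ring of six atoms.

What comes out? Two molecules do. One is the alkene `[CH2:5]=[C:7](C)C1CC1`, with a methylene end at C5. The other is formic acid, `[O:8]=[CH:6][OH:1]`, in which O8 is now the carbonyl oxygen and O1 bears the former H7.

Barriers from the reactant at its lowest located minimum, in electronic energy, in the gas phase, on geometries optimised at B3LYP-D3(BJ)/def2-SVP. This step's barrier reads 49.6 kcal/mol at B3LYP-D3(BJ)/def2-SVP and 54.2 kcal/mol at ωB97M-V/def2-TZVP, a move by +4.6 kcal/mol. The 151 steps of its class computed alike show +4.6 kcal/mol in the median for that change, eight of ten between +3.5 kcal/mol and +6.4 kcal/mol: this step lies inside that span. The barrier at B3LYP-D3(BJ)/def2-SVP with the class's median added came within 1.8 kcal/mol of the barrier at ωB97M-V/def2-TZVP in eight of ten or more of these steps: allow for as much on a next step of the class. For this step the sum is 54.2 kcal/mol and the barrier at ωB97M-V/def2-TZVP 54.2 kcal/mol: 0.0 kcal/mol apart, within the allowance; without the median added the miss is 4.6 kcal/mol; this step is one of the 151 steps counted.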